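Which bonds between the labelled atoms have to be made and broken in `C1CC1[N+:8](=[CH2:5])[O-:2].C[C:9]#[CH:1]>>C[C:9]1=[CH:1][CH2:5][N:8](C2CC2)[O:2]1`, and where does the barrier of this step stand among its class?

As drawn, from left to right, this step is a 1,3-dipolar cycloaddition of a nitrone to an alkyne.

Two bonds have to be made, C5-C1 and O2-C9, and no bond breaks outright as drawn. C5-C1 forms between the methylene carbon of the nitrone and the terminal carbon of the alkyne. O2-C9 forms between the oxygen of the nitrone and the inner carbon of the alkyne. Two multiple bonds lose order as drawn. C5-N8, double in the nitrone, drops to a single bond. C1-C9, triple in the alkyne, stands as a double bond in the product.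

The nitrone is `[CH2:5]=[N+:8]([O-:2])C1CC1`. Its nitrogen, N8, carries a formal positive charge and three partners: C5, O2 and a cyclopropyl group, a three-membered carbon ring that takes no part in the bond changes. O2 carries the formal negative charge and is bonded to N8 alone. C5 carries two hydrogens. The alkyne is `[CH:1]#[C:9]C`, propyne: C1 carries one hydrogen and C9 carries a methyl group. The methyl-bearing carbon therefore meets the oxygen, and the hydrogen-bearing carbon meets the methylene carbon.

In the product, `C[C:9]1=[CH:1][CH2:5][N:8](C2CC2)[O:2]1`, what is new is a five-membered ring closed by C5-C1 and O2-C9, in which no formal charge remains: N8 keeps the cyclopropyl group, O2 links N8 to C9, and C9 keeps its methyl group.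

Counted from the separated molecules: electronic energies, gas phase, geometries from B3LYP-D3(BJ)/def2-SVP throughout. From B3LYP/def2-SVP to B3LYP-D3(BJ)/def2-SVP this step's barrier goes from 15.2 kcal/mol to 9.3 kcal/mol: by -5.9 kcal/mol. For that change the class's median is -7.7 kcal/mol over 194 steps computed alike; eight of ten lie between -9.1 kcal/mol and -6.1 kcal/mol; this step lies over the upper end of that span. Add the class's median to a barrier at B3LYP/def2-SVP: in eight of ten or more of these steps the sum lay within 1.6 kcal/mol of the barrier at B3LYP-D3(BJ)/def2-SVP; on a next step of the class allow for as much. Held against this step: the sum, 7.5 kcal/mol, lies 1.8 kcal/mol from the barrier at B3LYP-D3(BJ)/def2-SVP, 9.3 kcal/mol: outside the allowance.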